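`CN(C)C(=O)C[C:4](=[O:9])[CH2:3][SiH3:2]>>CN(C)C(=O)C[C:4]([O:9][SiH3:2])=[CH2:3]`

`COC(=O)CC[C:4](=[O:9])[CH2:3][SiH3:2]>>COC(=O)CC[C:4]([O:9][SiH3:2])=[CH2:3]`

Each of the two reactions drawn here, read from left to right, is a 1,3-shift of a silyl group from carbon to oxygen.

What stays the same in both reactions is the reacting unit: the silicon atom Si2 of a silyl group is bonded to the methylene carbon C3, C3 is bonded to the carbonyl carbon C4, and C4 carries the carbonyl oxygen O9. Each reactant is a ketone with a silylmethyl group on C4. In both reactions, Si2-O9 forms and Si2-C3 breaks in the same step, while C3-C4 rises to a double bond and C4-O9 drops to a single bond. The second substituent on C4 also begins alike in both members, with an unlabelled methylene carbon, and the one changed group stands on that carbon. In the dimethylcarbamoyl member, it is a dimethylcarbamoyl group, a carbonyl carbon bonded to a nitrogen with two methyl groups. In the (methoxycarbonyl)methyl member, it is a (methoxycarbonyl)methyl group, a second methylene carbon bonded to a methyl ester. The changed group therefore lies further off than the atoms next to the reacting atoms, and all of its bonds stay as drawn. Each product is a silyl enol ether with a terminal methylene end at C3 and the silyl group on O9, and it retains the changed group.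

The kind of energy and the level stay the same throughout: electronic energy, at B3LYP-D3(BJ)/def2-SVP; one set of geometries, from the gas phase, serves both media; two barriers that lie 1.0 kcal/mol or less apart count as too close to call; either member's barrier starts from the reactant at its lowest located minimum.

The dimethylcarbamoyl member comes to a barrier of 33.7 kcal/mol in the gas phase, the (methoxycarbonyl)methyl member to one of 32.2 kcal/mol, a gap of 1.5 kcal/mol with the (methoxycarbonyl)methyl member as the lower.

The barriers in a conductor-like polarizable continuum model of acetonitrile are 34.0 kcal/mol for the dimethylcarbamoyl member and 32.0 kcal/mol for the (methoxycarbonyl)methyl member: the (methoxycarbonyl)methyl member has the lower one, by 2.0 kcal/mol.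

With the change of medium the dimethylcarbamoyl member's barrier moves by +0.3 kcal/mol and the (methoxycarbonyl)methyl member's by -0.2 kcal/mol; the gap, the (methoxycarbonyl)methyl member's barrier less the dimethylcarbamoyl member's, goes from -1.5 kcal/mol to -2.0 kcal/mol: a move of 0.5 kcal/mol.

Among 196 counted pairs that 185 reactions of the class form, 0.8 kcal/mol is the median size of a barrier's move and 0.5 kcal/mol that of a gap's; eight of ten gaps move by 0.9 kcal/mol or less; the order that is called in the gas phase, in 127 pairs, stands in the conductor-like model of acetonitrile in 114, is turned round in none and is too close to call in 13; this pair is among those counted.

For a further pair of this class, the gap in the gas phase stands for the gap in the conductor-like model of acetonitrile, give or take 0.9 kcal/mol in eight cases of ten; the barriers themselves move somewhat further: 0.8 kcal/mol in the median against 0.5 kcal/mol, less than twice as far; the 0.9 kcal/mol comes from the spread of the gaps' moves and holds nothing of the error of the continuum model.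

With 0.5 kcal/mol, the move of this pair's gap lies within the 0.9 kcal/mol that eight of ten keep; the order of the two holds, with the (methoxycarbonyl)methyl member the lower in the gas phase as in the conductor-like model of acetonitrile.

How often such an estimate holds was counted on some computed cases of the class; for further cases it may hold less often.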